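Look at what sits on the reacting atoms. `C[N-:8][N+:4]#[C:7]C(F)(F)F` is a chain of three atoms: C7, N4 and N8. C7 carries a trifluoromethyl group, N8 carries a methyl group and a formal negative charge, and N4 in the middle carries a formal positive charge and is tied to C7 by a triple bond. `CC(C)OC[C:3]#[CH:6]` is a terminal alkyne. Its triple bond joins C6, which holds a bare hydrogen, to C3, which holds a methylene group linked through oxygen to an isopropyl group. Call that substituent the ether arm.

Each end of the chain has to bond to one alkyne carbon, and two pairings exist. The substituted carbon at carbon path is `C[N-:8][N+:4]#[C:7]C(F)(F)F.CC(C)OC[C:3]#[CH:6]>>CC(C)OC[c:3]1[c:7](C(F)(F)F)[n:4][n:8](C)[cH:6]1`: C7-C3 and N8-C6 form, and the ether arm ends up on the ring carbon next to the carbon with the trifluoromethyl group, in `CC(C)OCc1cn(C)nc1C(F)(F)F`. The substituted carbon at nitrogen path is `C[N-:8][N+:4]#[C:7]C(F)(F)F.CC(C)OC[C:3]#[CH:6]>>CC(C)OC[c:3]1[n:8](C)[n:4][c:7](C(F)(F)F)[cH:6]1`: C7-C6 and N8-C3 form, and the ether arm ends up on the ring carbon next to the nitrogen with the methyl group, in `CC(C)OC[c:3]1[cH:6][c:7](C(F)(F)F)[n:4][n:8]1C`. Both products are built from the same five ring atoms, C3, C6, C7, N4 and N8, threaded in two different orders. Neither triple bond stands in either drawn product.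

The forecaster reasoned that the trifluoromethyl group would drain electron density from the chain. It reasoned that the alkyne would then supply electrons and that C7 would accept them. The forecaster argued that the ether arm on C3 should push the alkyne's filled orbital toward C6, so C6 should be the carbon that gives up electrons most readily. That would pair C7 with C6 and N8 with C3. The forecaster thought that two substituted carbons would get in each other's way in a single new bond, and that the ether arm should sit easily beside the small methyl group on N8. The forecaster expected that the path joining C3 to N8 would have the lower barrier, and it guessed a size for the gap as well.

The level is ωB97M-V/def2-TZVP//B3LYP-D3(BJ)/def2-SVP in the gas phase, the energies are given in electronic energy and a barrier is counted from the separated molecules, unless something else is named. The blind forecast that the substituted carbon at nitrogen path would have the lower barrier holds: the barrier in electronic energy above the separated molecules at ωB97M-V/def2-TZVP//B3LYP-D3(BJ)/def2-SVP in the gas phase on the substituted carbon at nitrogen path, 5.4 kcal/mol, is lower than that on the substituted carbon at carbon path, 7.1 kcal/mol. As for the size of that gap, the blind forecast of 2.5 kcal/mol for the gap by which the substituted carbon at nitrogen path would lie below the other, both barriers taken in electronic energy above the separated molecules at ωB97M-V/def2-TZVP//B3LYP-D3(BJ)/def2-SVP in the gas phase, came out 0.8 kcal/mol too large, which counts as a hit.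

Now for the geometry behind those barriers. By bond order is meant the Wiberg bond order in the IAO basis, by charge the IAO charge, at B3LYP-D3(BJ)/def2-SVP. At each transition state the reacting atoms form a ring of five atoms. The pairing of C3 with C7 shows C7-C3 at 2.36 Å and N8-C6 at 2.43 Å at the transition state of the substituted carbon at carbon path. At the transition state of the substituted carbon at carbon path, C7-C3 and N8-C6 are about equally far along. The pairing of C3 with N8 shows C7-C6 at 2.30 Å and N8-C3 at 2.52 Å at the transition state of the substituted carbon at nitrogen path. The transition state is early in both paths.

Back at the energies, the substituted carbon at nitrogen path is favoured over the substituted carbon at carbon path, of the paths computed. The barrier in electronic energy above the separated molecules at ωB97M-V/def2-TZVP//B3LYP-D3(BJ)/def2-SVP in the gas phase of the substituted carbon at nitrogen path lies 1.7 kcal/mol below that of the substituted carbon at carbon path.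

What do the two transition states look like in terms of charge? On the chain ends, the two paths are about the same in the charge on C7 and the charge on N8, all at the transition state. On the alkyne side, the calculation has a charge of -0.06 e on C3 at the transition state of the substituted carbon at carbon path and a charge of -0.22 e on C6. The other pairing has a charge of -0.04 e on C3 at the transition state of the substituted carbon at nitrogen path and a charge of -0.23 e on C6.

Turning to the finished rings, the reaction energy in electronic energy between the separate, relaxed molecules of the two sides at ωB97M-V/def2-TZVP//B3LYP-D3(BJ)/def2-SVP in the gas phase on the substituted carbon at nitrogen path, -121.2 kcal/mol, is lower than that on the substituted carbon at carbon path, -119.2 kcal/mol. For a second reading of the two barriers, the barrier in electronic energy above the separated molecules at B3LYP-D3(BJ)/def2-SVP in the gas phase on the substituted carbon at nitrogen path, -0.2 kcal/mol, is lower than that on the substituted carbon at carbon path, 2.4 kcal/mol.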